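The bonds that change in `N=[C:9]=[CH:5]/[CH:1]=[CH:4]/N>>[H]/N=[C:9]1\[CH:5]=[CH:1][CH:4]1N` are C4-C9, C4-C1, C1-C5 and C5-C9. The steps of one class all share one pattern of changing bonds between the same elements; in this step a carbon-carbon bond forms, a carbon-carbon single bond becomes a double bond and two carbon-carbon double bonds become single bonds; the members are steps that start from one molecule, taken from a public data set and computed anew. The sorting looks at the changing bonds and at which of them share an atom, at nothing beyond in the molecule; the members hold up to 10 non-hydrogen atoms. The reactant is an open chain of four carbon atoms with a nitrogen at each end. C9 carries a double bond to an imine nitrogen, which bears one hydrogen, and another double bond to C5, and this cumulated unit makes the molecule a ketenimine. C5 bears one hydrogen and is joined by a single bond to C1. C1, also with one hydrogen, has a double bond to C4. C4 bears one hydrogen and an amino group. The two ends of the carbon chain are C4 and C9. Between them C4-C9 forms as a new bond and closes a four-membered carbon ring. C4-C1 drops to a single bond, C1-C5 rises to a double bond, and C5-C9 drops to a single bond. The product is a cyclobutene imine: C4 is now a ring carbon with its hydrogen and amino group, and C9 a ring carbon whose double bond to nitrogen stands outside the ring. Barriers from the minimum at the reactant end of the path, in electronic energy, in the gas phase, on geometries optimised at B3LYP-D3(BJ)/def2-SVP. This step's barrier reads 32.1 kcal/mol at B3LYP/def2-SVP and 31.4 kcal/mol at B3LYP-D3(BJ)/def2-SVP, a move by -0.7 kcal/mol. Among the 388 steps of its class computed alike the median move is -0.5 kcal/mol; between -1.2 kcal/mol and +0.1 kcal/mol lie eight of ten: this step lies inside that span. In the median the class hardly moves, by -0.5 kcal/mol: what matters is the allowance; for a next step of this class computed alike, add the class's median to its barrier at B3LYP/def2-SVP and allow 0.7 kcal/mol either way for the barrier at B3LYP-D3(BJ)/def2-SVP: the sum lay that near in eight of ten or more of the steps counted. Left as it stands, this step's 32.1 kcal/mol at B3LYP/def2-SVP lies 0.7 kcal/mol from its barrier at B3LYP-D3(BJ)/def2-SVP; the class's median added gives a sum of 31.6 kcal/mol, 0.2 kcal/mol away: within the allowance. This step belongs to the 388 steps counted.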